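The forecaster could see the reaction as drawn, `CC/[CH:4]=[CH:6]/[CH2:2][B:9]1OCCO1>>CC[C@H:4]([CH:6]=[CH2:2])[B:9]1OCCO1`, and it knew which bonds change, at which level the question was put and in which medium. Every energy, length and bond order of the calculation stayed hidden from it.

The step drawn here, read from left to right, is a 1,3-borotropic shift of an allylboron compound.

What do the structures themselves say? The same atoms stand on both sides, and no second molecule takes part. In the reactant B9 is bonded to the methylene carbon C2, and C2 is joined to C6. C6 carries the double bond to C4, and C4 bears the ethyl group. Two oxygen atoms of a ring are also bonded to B9. In the product B9 is bonded to C4, which bears the ethyl group, the boron ring and a vinyl group whose methylene end is C2. Read as a change of bonds, B9-C4 forms and B9-C2 breaks, and C2-C6 rises to a double bond and C6-C4 drops to a single bond.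

What should the climb cost? The forecaster reasoned that the empty p orbital on boron would drive the migration. It argued that the lone pairs of the two oxygen atoms would feed that orbital heavily and would weaken boron as a Lewis acid. The forecaster thought that boron would have to give up much of this oxygen stabilization to engage the allyl pi system. It concluded that this cost would set the height of the barrier.

What should the saddle point look like? The forecaster pictured boron bridging C2 and C4 with substantial bonding to both carbons. It expected the allyl fragment to be engaged roughly symmetrically. It expected the forming bond to C4 to be somewhat longer than the breaking bond to C2. It judged the two partial bonds comparable in length, and it concluded that the transition state would be central.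

Which motion carries the atoms across? The search for the saddle point ends on a structure with a single imaginary frequency of 472i cm-1. B9-C2 makes up 56% of the stretching of the two forming and breaking bonds in the imaginary mode, and B9-C4 makes up 44% of the stretching of the two forming and breaking bonds in the imaginary mode.

How long are the two bonds to boron there? The path opens with B9-C2 measuring 1.57 Å at the reactant end of the path, and the saddle point has B9-C2 measuring 1.88 Å at the transition state. The forecast of 2.15 Å for B9-C2 came out 0.27 Å too long. On the side of C4, the path ends with B9-C4 measuring 1.57 Å at the product end of the path, and the saddle point has B9-C4 measuring 1.82 Å at the transition state. The forecast of 2.22 Å for B9-C4 came out 0.40 Å too long. B9-C2 at the transition state, 1.88 Å, is longer than B9-C4, 1.82 Å. The forecast that the forming bond to C4 would be the longer of the two did not hold.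

How far have the bonds come at that point? Bond orders are Wiberg bond orders in the IAO basis and charges are IAO charges, at B3LYP-D3(BJ)/def2-SVP. Around boron the calculation has B9-C4 with a bond order of 0.52 at the transition state and B9-C2 with a bond order of 0.49. The carbon chain carries C2-C6 with a bond order of 1.29 and C6-C4 with a bond order of 1.25. B9-C4 has covered 55% of the way to its product bond order, and B9-C2 has covered 50% of the way to its product bond order. On average the two forming and breaking bonds stand at 52% of their change in bond order, and the step shows a synchronicity of 0.96 at the transition state. B9-C4 and B9-C2 are about equally far along at the transition state, and along the path the bonds change in one stage. For the position of the saddle point on the path, the blind forecast that the transition state would be central holds: the transition state is central.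

What happens to the charges on the way there? On boron, the path opens with a charge of 0.50 e on B9 at the reactant end of the path, and the saddle point carries a charge of 0.49 e on B9 at the transition state. The atom C2 starts with a charge of -0.40 e on C2 at the reactant end of the path and stands at a charge of -0.36 e on C2 at the transition state. The atom C4 starts with a charge of -0.15 e on C4 at the reactant end of the path and stands at a charge of -0.20 e on C4 at the transition state.

Now the energies. What follows is electronic energy at ωB97M-V/def2-TZVP on geometries from B3LYP-D3(BJ)/def2-SVP in the gas phase wherever nothing else is named, with each barrier counted from the reactant at its lowest located minimum. Between the two ends of the step lies a 2.4 kcal/mol reaction energy in electronic energy between the separate, relaxed molecules of the two sides at ωB97M-V/def2-TZVP//B3LYP-D3(BJ)/def2-SVP in the gas phase.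

What does a continuum medium do to the barrier? Going from the gas phase to the SMD (solvation model based on density) continuum model of toluene at B3LYP-D3(BJ)/def2-SVP, in electronic energy, moves the barrier, counted from the reactant at its lowest located minimum, by 0.3 kcal/mol, which counts as about the same. Going from the gas phase to the SMD (solvation model based on density) continuum model of acetonitrile at B3LYP-D3(BJ)/def2-SVP, in electronic energy, moves the barrier, counted from the reactant at its lowest located minimum, by 0.3 kcal/mol, which counts as about the same.

How high is the climb at each level? Keeping the structures of the saddle point and of the minima on both sides as B3LYP-D3(BJ)/def2-SVP gave them, the barrier in electronic energy above the reactant at its lowest located minimum in the gas phase is 42.3 kcal/mol at B3LYP-D3(BJ)/def2-SVP, 39.5 kcal/mol at M06-2X/def2-TZVP, 39.1 kcal/mol at PBE0-D3(BJ)/def2-TZVP, 41.8 kcal/mol at ωB97X-D/6-311+G(d,p) and 41.1 kcal/mol at ωB97M-V/def2-TZVP. The blind forecast of 32.0 kcal/mol for the barrier in electronic energy above the reactant at its lowest located minimum at ωB97M-V/def2-TZVP//B3LYP-D3(BJ)/def2-SVP in the gas phase came out 9.1 kcal/mol too low.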